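`Cc1ccc([C:8]2=[CH:7][CH2:1][C:3](=[O:6])[C@H:9]2C)cc1`

Five atoms make up the ring of this ketone: C3, C1, C7, C8 and C9. C3 is the carbonyl carbon and carries O6. Its two ring neighbours are unlike. C1 is a methylene group, bonded on its other side to C7, a ring carbon with one hydrogen. C9 bears a methyl group and one hydrogen, and its other ring neighbour is C8, which carries a benzene ring with a methyl group in the para position. C7 and C8 share the ring's double bond, so C1 and C9 each stand next to one end of that double bond.

As drawn, the reaction is `Cc1ccc([C:8]2=[CH:7][CH2:1][C:3](=[O:6])[C@H:9]2C)cc1>>Cc1ccc(/[C:8]([CH:7]=[CH2:1])=[CH:9]/C)cc1.[C-:3]#[O+:6]`. As drawn, from left to right, this step is a cheletropic loss of carbon monoxide from a cyclic ketone to a diene.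

Reading the two sides against each other, C1-C3 and C9-C3 break, and C3 leaves with O6 as carbon monoxide, `[C-]#[O+]`. The other molecule on the right is the open-chain diene `[CH2:1]=[CH:7]/[C:8](=[CH:9]\C)c1ccc(C)cc1`, with the aryl group on C8. C7-C8 drops to a single bond, while C1-C7 and C8-C9 each rise to a double bond and C3-O6 rises to a triple bond. The bonds of the benzene ring are drawn alike on both sides, and so is the bond from C9 to its methyl group.

In what comes, barriers are counted from the minimum at the reactant end of the path; unless something else is named they are given in electronic energy, in the gas phase, at B3LYP-D3(BJ)/def2-SVP. Likewise, by bond order is meant the Wiberg bond order in the IAO basis. Where do C1-C3 and C9-C3 stand on the way up from the ketone? In the calculation, at 24% of the stretch of the path in which the bonds change the electronic energy at B3LYP-D3(BJ)/def2-SVP in the gas phase is 40.9 kcal/mol above the minimum at the reactant end of the path, with C1-C3 at 1.97 Å (bond order 0.69), C9-C3 at 1.65 Å (0.86).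

The path has a single stage. Where on it does the transition state lie? The transition state lies at 55% of the stretch of the path in which the bonds change.

How far have the bond changes come at that saddle point? Judged by how far the bond changes have come, the transition state is central.

Which lengths do the two bonds at C3 have there? At 55% of the stretch of the path in which the bonds change the electronic energy at B3LYP-D3(BJ)/def2-SVP in the gas phase is 58.1 kcal/mol above the minimum at the reactant end of the path, with C1-C3 at 2.29 Å (bond order 0.32), C9-C3 at 2.00 Å (0.46).

How high is the climb? The calculation gives a barrier of 58.1 kcal/mol in electronic energy above the minimum at the reactant end of the path at B3LYP-D3(BJ)/def2-SVP in the gas phase. Beside it stands a barrier of 60.4 kcal/mol in electronic energy above the minimum at the reactant end of the path at ωB97M-V/def2-TZVP//B3LYP-D3(BJ)/def2-SVP in the gas phase.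

Now C1 and C9 again, each with its bond to C3: what do C1-C3 and C9-C3 show past the transition state? On the computed path, at 75% of the stretch of the path in which the bonds change the electronic energy at B3LYP-D3(BJ)/def2-SVP in the gas phase is 52.4 kcal/mol above the minimum at the reactant end of the path, with C1-C3 at 2.50 Å (bond order 0.13), C9-C3 at 2.26 Å (0.20). The point at 75% of that stretch is not the path's end: its energy stands 21.0 kcal/mol above the minimum at the product end of the path. The step shows a 31.4 kcal/mol reaction energy in electronic energy between the minima at the two ends of the path at B3LYP-D3(BJ)/def2-SVP in the gas phase.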